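Look at the reactant first, `N#CC[C:3]1=[CH:5][CH:1]=[CH:2]C[CH2:8]1`, and read off what sits where. You have a six-membered carbon ring that carries a cyanomethyl group on C3. C3 is doubly bonded to C5, C5 is joined to C1, and C1 is doubly bonded to C2. On the other side of C3 stands the saturated carbon C8, which bears H8, and an unlabelled methylene links C8 to C2. Now the product, `N#CC[C:3]1=[CH:8]C[CH2:2][CH:1]=[CH:5]1`. What has moved? H8-C8 breaks and H8-C2 forms. C8-C3 rises to a double bond, and so does C5-C1. C3-C5 drops to a single bond, and so does C1-C2. The cyanomethyl group stays on C3, which is a double-bond carbon on both sides of the arrow.

What would you say with the structures alone in front of you? A forecaster who saw no number tried just that. The forecaster pictured the hydrogen bridging the two ends of the diene unit, and it reasoned that both bonds to H8 would change in a single cyclic passage with no intermediate and no shoulder. The forecaster judged the cyano group to be insulated by its methylene, so the substituent should disturb the diene only weakly. The forecaster reasoned that reactant and product would differ only in which neighbour of C3 is saturated, so the transition state should sit midway; that premise is mistaken, since in the product both ring neighbours of C3 are double-bond carbons and it is C2 that has become saturated. As for the height, the forecaster thought that giving up a strong bond to hydrogen for a bridging arrangement would be costly, and it expected the ring to keep the two termini apart enough to add to the cost.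

Now walk the path with me. Two conventions before any number: bond orders are Wiberg bond orders in the IAO basis and charges are IAO charges, and barriers are counted from the minimum at the reactant end of the path; unless something else is named they are given in electronic energy, in the gas phase, at B3LYP-D3(BJ)/def2-SVP.

Where does H8 stand near the reactant end? Keep your eye on its two distances: at 8% of the stretch of the path in which the bonds change the electronic energy at B3LYP-D3(BJ)/def2-SVP in the gas phase is 22.2 kcal/mol above the minimum at the reactant end of the path, with H8-C2 at 2.00 Å (bond order 0.05), H8-C8 at 1.13 Å (0.85).

Next, go to the top. The summit of this path is a barrier in electronic energy above the minimum at the reactant end of the path at B3LYP-D3(BJ)/def2-SVP in the gas phase that comes to 44.7 kcal/mol. A second energy on the same geometry gives a barrier in electronic energy above the minimum at the reactant end of the path at ωB97M-V/def2-TZVP//B3LYP-D3(BJ)/def2-SVP in the gas phase that comes to 45.9 kcal/mol. On the height, then: the blind forecast of 37.0 kcal/mol for the barrier in electronic energy above the minimum at the reactant end of the path at B3LYP-D3(BJ)/def2-SVP in the gas phase came out 7.7 kcal/mol too low.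

Where on the path does that summit lie? The blind forecast that the transition state would be central holds: judged by how far the bond changes have come, the transition state is central.

And the two bonds to H8, which goes when? The forecast that the two bonds would change together along the path holds: along the path H8-C8 and H8-C2 change together.

Is there any pause on the way? Regarding the shape of the passage, the forecast that the path would run in one stage holds: along the path the bonds change in one stage.

Finally, follow H8 toward the product end and look at the same two distances again: at 93% of the stretch of the path in which the bonds change the electronic energy at B3LYP-D3(BJ)/def2-SVP in the gas phase is 21.9 kcal/mol above the minimum at the reactant end of the path, with H8-C2 at 1.14 Å (bond order 0.86), H8-C8 at 2.00 Å (0.05).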